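`C[Si](C)(C)[C:3](=[CH2:9])[CH-:5][N+:4](C)=[CH2:2]>>C[Si](C)(C)[C:3]1=[CH:5][N:4](C)[CH2:2][CH2:9]1`

`C[N+:4]([CH-:5][C:3](C1CCC1)=[CH2:9])=[CH2:2]>>C[N:4]1[CH:5]=[C:3](C2CCC2)[CH2:9][CH2:2]1`

One class holds both reactions shown: taken from left to right as drawn, either one is a 1,5-electrocyclisation of a C-vinyl azomethine ylide.

One group separates the two structures: C3 carries a trimethylsilyl group in the trimethylsilyl member and a cyclobutyl group in the cyclobutyl member. On the left-hand side of each reaction stands an open chain. C2 is a methylene end, double-bonded to N4, and N4 bears a methyl group and a formal positive charge. Next along the chain comes C5, a carbon with one hydrogen and a formal negative charge, then C3, and then the other methylene end, C9, double-bonded to C3. Each right-hand side is a neutral five-membered ring with one nitrogen in it. Its atoms, in order round the ring, are N4, C5, C3, C9 and C2. The right-hand side has one bond that the left-hand side lacks: C2-C9 forms, joining the two methylene ends. No link between two atoms is gone, but N4-C2 drops to a single bond, C3-C9 drops to a single bond, and C5-C3 rises to a double bond. Both formal charges are gone as well. The changed group sits on C3 on both sides, directly on an atom whose bonds change, joined to it through silicon in the trimethylsilyl member and through a carbon of the four-membered ring in the cyclobutyl member.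

Structures are not part of the comparison: reactants and products are those of B3LYP-D3(BJ)/def2-SVP, and so are the harmonic frequencies; which member has the lower, that is the more negative, reaction energy is said only for differences above 1.0 kcal/mol; right-hand side less left-hand side, taken between the reactant and the product, each at its lowest located minimum: that is either member's reaction energy; neither the level nor the medium changes: each number is a reaction energy at B3LYP-D3(BJ)/def2-SVP in the gas phase; each free energy is that of ideal gases at 1 atm and 298.15 K.

The trimethylsilyl member has a reaction energy of -42.4 kcal/mol in electronic energy, the cyclobutyl member one of -39.6 kcal/mol: a difference of 2.8 kcal/mol, and the trimethylsilyl member lies lower.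

In free energy the trimethylsilyl member shows a reaction energy of -39.6 kcal/mol, the cyclobutyl member one of -36.8 kcal/mol, so that the trimethylsilyl member lies 2.8 kcal/mol lower.

Run the cyclobutyl member's reaction forwards and the trimethylsilyl member's backwards, on paper: the energy of that exchange is the cyclobutyl member's reaction energy less the trimethylsilyl member's.

The shifts from electronic energy to free energy are +2.8 kcal/mol (the trimethylsilyl member) and +2.8 kcal/mol (the cyclobutyl member); the difference is +2.8 kcal/mol both times: unchanged to the tenth.

Within the class (122 counted pairs from 78 reactions), this change of the kind of energy shifts a reaction energy by 2.7 kcal/mol and the difference within a pair by 0.3 kcal/mol, median sizes; in eight pairs out of ten the difference changes by at most 0.9 kcal/mol; a lower member can be named in electronic energy in 107 pairs: in free energy the same member is lower in 100, the other in none, and the call is too close in 7; that count includes this pair.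

If a further pair from the class is to be judged, estimate the difference in free energy by the one in electronic energy; eight times out of ten the two lie within 0.9 kcal/mol; in 100 of the 107 ranked pairs the lower member stays the same; the 0.3 kcal/mol of a difference compares with 2.7 kcal/mol for a reaction energy on its own: at least double; what is measured is the change of the kind of energy, not the error of the harmonic treatment.

The rule holds exactly here: the difference is the same to the tenth at both settings; the ranking is the same both times: the trimethylsilyl member lies lower in electronic energy and in free energy.

How often such an estimate holds was counted on some computed cases of the class; for further cases it may hold less often.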